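Student: What happens, bond by bond, when `CCNC=O` throws out methane, and how high is the climb?

Start with what the drawing shows. In `O=C[NH:7][CH2:6][CH3:3]` the carbon C6 carries four things: the methyl carbon C3, the hydrogen H6, a further hydrogen, and the nitrogen N7. N7 in turn bears a hydrogen and the formyl group, whose carbonyl sits one atom away from the reacting centre. The whole change is written `O=C[NH:7][CH2:6][CH3:3]>>O=C[NH+:7]=[CH-:6].[CH4:3]`. Two bonds at C6 break, C3-C6 and C6-H6, and one bond forms, C3-H6. Methane, `[CH4:3]`, leaves, and what remains is `[CH-:6]=[NH+:7]C=O`, in which C6 has only two neighbours, its remaining hydrogen and N7, and is drawn with a negative formal charge next to a positive one on N7. At the transition state C3, H6 and C6 make a ring of three atoms, while C6-N7 lies outside that ring.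

What would one expect from the structures alone? The forecaster reasoned that two bonds at C6 are given up for a single new one in methane. It reasoned that the two-coordinate carbon should be only partly helped by the lone pair on nitrogen, which the carbonyl group would also claim. The forecaster thought the reverse step, the return of that carbon into a bond of methane, should cost something of its own, and that this cost would come on top of the reaction energy to give the forward barrier. With a climb of that kind, the forecaster expected a late transition state. On the sequence, the forecaster argued that the bond between the two carbons would give way first and that the hydrogen would be handed over only afterwards, so that the motion would divide into two stages.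

Now follow the path itself. Two conventions come before any number: energies are given in electronic energy at B3LYP-D3(BJ)/def2-SVP in the gas phase, unless something else is named, and a barrier is counted from the minimum at the reactant end of the path; and by bond order is meant the Wiberg bond order in the IAO basis, by charge the IAO charge.

Look at the three-atom ring near the start of the stretch, at where the methyl carbon stands relative to C6 and to H6: at 2% of the stretch of the path in which the bonds change the electronic energy at B3LYP-D3(BJ)/def2-SVP in the gas phase is 53.3 kcal/mol above the minimum at the reactant end of the path, with C3-H6 at 2.13 Å (bond order 0.01), C6-H6 at 1.09 Å (0.94), C3-C6 at 2.15 Å (0.86).

The next thing to ask is how high the top is. The calculation finds a barrier of 87.3 kcal/mol in electronic energy above the minimum at the reactant end of the path at B3LYP-D3(BJ)/def2-SVP in the gas phase. On the same geometry, the second method gives a barrier of 90.9 kcal/mol in electronic energy above the minimum at the reactant end of the path at ωB97M-V/def2-TZVP//B3LYP-D3(BJ)/def2-SVP in the gas phase. Against that height, the blind forecast of 85.0 kcal/mol for the barrier in electronic energy above the minimum at the reactant end of the path at B3LYP-D3(BJ)/def2-SVP in the gas phase was 2.3 kcal/mol too low.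

Where on the path does this top lie? The transition state comes at 36% of the stretch of the path in which the bonds change. As for its character, the blind forecast that the transition state would be late does not hold: judged by how far the bond changes have come, the transition state is central.

Beyond the top, look again at the same three distances, and above all at which carbon H6 now sits beside: at 51% of the stretch of the path in which the bonds change the electronic energy at B3LYP-D3(BJ)/def2-SVP in the gas phase is 83.9 kcal/mol above the minimum at the reactant end of the path, with C3-H6 at 1.15 Å (bond order 0.68), C6-H6 at 1.47 Å (0.27), C3-C6 at 2.40 Å (0.26).

Do the bonds change one after the other? The midpoints of the three changes are the place to look. C3-C6 is half changed at 36% of the stretch of the path in which the bonds change, C6-H6 is half changed at 39% of that stretch, and C3-H6 is half changed at 40% of that stretch. The blind forecast that C3-C6 would change before C3-H6 along the path stays open: the calculation does not settle it.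

That leaves the overall form of the path. The forecast that the path would run in two stages does not hold: the path runs in one stage.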